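`C[C:4]#[N+:1][S-:8].C[C:9](C)=[N:2]CC#N`

Bonds to make: C4-C9 and S8-N2, in `C[C:4]#[N+:1][S-:8].C[C:9](C)=[N:2]CC#N>>C[C:4]1=[N:1][S:8][N:2](CC#N)[C:9]1(C)C`. As drawn, from left to right, this step is a 1,3-dipolar cycloaddition of a nitrile sulfide to an imine. This way round is one of two ways in which these two partners could add; calculation alone does not settle which way such partners take in an experiment.

Two molecules on the left, one on the right. The nitrile sulfide is a three-atom chain with a methyl group on C4: C4 is triple-bonded to N1, N1 carries the formal plus charge, and S8, bonded to N1, carries the formal minus charge. The imine has its double bond between C9 and N2. Two methyl groups sit on C9, and N2 bears a cyanomethyl group, a methylene carbon joined to a cyano group. The product has no formal charges and contains a five-membered ring. Its ring atoms, in order, are C4, N1, S8, N2 and C9. C4-C9 is the new carbon-carbon bond, joining the nitrile carbon to the imine carbon. S8-N2 is the new sulfur-nitrogen bond. No bond disappears outright. C4-N1, triple on the left, is a double bond in the product, and C9-N2 drops to a single bond. N2 now has three single bonds: to S8, to C9 and to the methylene carbon. C9 has four: to C4, to N2 and to its two methyl groups.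

Both levels are run on one set of geometries, from B3LYP-D3(BJ)/def2-SVP; a reaction energy is the difference between the separate, relaxed molecules of the two sides; all energies are electronic energies in the gas phase. The reaction energy of this step is -26.1 kcal/mol at B3LYP-D3(BJ)/def2-SVP, -34.1 kcal/mol at ωB97M-V/def2-TZVP: a shift of -8.0 kcal/mol. Among the 69 steps counted for this class, the median shift is -5.4 kcal/mol and eight of ten fall between -6.8 kcal/mol and -4.4 kcal/mol; not among those counted, this step lies under that span. On a further step of the class, the reaction energy at ωB97M-V/def2-TZVP is estimated as the one at B3LYP-D3(BJ)/def2-SVP less 5.4 kcal/mol; 1.4 kcal/mol is the margin, as far as that span reaches from the median; it is the shift's spread that the margin measures: how near either level comes to the true value is another matter. For this step the rule yields -26.1 kcal/mol less 5.4 kcal/mol, that is -31.5 kcal/mol; the calculation at ωB97M-V/def2-TZVP has -34.1 kcal/mol; the difference, 2.6 kcal/mol, is outside the margin.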